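`CC(=O)/[CH:1]=[N+:5](/C)[O-:8].C[C:3]#[C:7]C1OCCO1`

The bonds that have to be made are C1-C7 and O8-C3, in this reaction: `CC(=O)/[CH:1]=[N+:5](/C)[O-:8].C[C:3]#[C:7]C1OCCO1>>CC(=O)[C@@H:1]1[N:5](C)[O:8][C:3](C)=[C:7]1C1OCCO1`. The step drawn here, read from left to right, is a 1,3-dipolar cycloaddition of a nitrone to an alkyne.

Take the left-hand partner. C1 is the carbon of the double bond C1-N5, and it carries one hydrogen and an acetyl group. N5 carries a methyl group and O8, with a formal positive charge on N5 and a formal negative charge on O8. The other partner is an alkyne with a substituent on each end. C3 carries a methyl group. C7 carries a cyclic acetal, a ring with two oxygens, bonded through the carbon that sits between those oxygens.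

As drawn, C1 ends up bonded to C7, and O8 ends up bonded to C3. The carbon with the acetal is therefore joined to the carbon with the acetyl group, and the carbon with the methyl group is joined to oxygen. C1-N5 drops to a single bond. C7-C3, drawn triple, drops to a double bond. The new ring holds C1, N5, O8, C3 and C7, and C1 becomes a stereocentre. N5 stays bonded to O8, and the formal charges are gone from the drawing. At the transition state the reacting atoms form a ring of five atoms, and the carbonyl group on C1 is s-trans, with its oxygen on the side of its bond to C1 away from the double bond C1-N5.

Now to the path itself. For the heights, the level is B3LYP-D3(BJ)/def2-SVP in the gas phase, the energies are given in electronic energy and a barrier is counted from the complex of the two partners, unless something else is named. For the bonds, bond orders are Wiberg bond orders in the IAO basis and charges are IAO charges.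

Where does the transition state lie? The transition state comes at 43% of the stretch of the path in which the bonds change. What do C1-C7 and O8-C3 look like at that point? 43% into the stretch of the path in which the bonds change, the electronic energy at B3LYP-D3(BJ)/def2-SVP in the gas phase stands at 16.9 kcal/mol above the complex of the two partners; C1-C7 is 2.16 Å long (bond order 0.33), O8-C3 is 2.11 Å long (0.31).

How high is that climb? The calculation has a 16.9 kcal/mol barrier at B3LYP-D3(BJ)/def2-SVP in the gas phase, in electronic energy, above the complex of the two partners. Beside it stands a 17.8 kcal/mol barrier at ωB97M-V/def2-TZVP//B3LYP-D3(BJ)/def2-SVP in the gas phase, in electronic energy, above the complex of the two partners.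

How far have the bond changes come at the transition state? Judged by how far the bond changes have come at the transition state, 32% on average (under 40% early, over 60% late), the transition state is early; the per cent of the stretch says where it lies on the way, which is another measure. Along the path the bonds change in one stage.

What do C1-C7 and O8-C3 look like on the way down? 76% into the stretch of the path in which the bonds change, the electronic energy at B3LYP-D3(BJ)/def2-SVP in the gas phase stands at 2.3 kcal/mol below the complex of the two partners; C1-C7 is 1.74 Å long (bond order 0.79), O8-C3 is 1.74 Å long (0.73). From the point at 76% of that stretch the energy has 37.3 kcal/mol yet to fall to the minimum at the product end of the path. Overall the step has a reaction energy of -39.6 kcal/mol at B3LYP-D3(BJ)/def2-SVP in the gas phase, in electronic energy, between the minima at the two ends of the path.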